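`C[C:8](C[C:4](C)(C)[CH:7]=O)=[O:1]`

Which bonds are made and broken among C4-C8, C7-O1, C4-C7 and C8-O1 in the step `C[C:8](C[C:4](C)(C)[CH:7]=O)=[O:1]>>C[C@@:8]1([O:1][CH:7]=O)C[C:4]1(C)C`, and where does its barrier stand among steps of its kind? The class of this step gathers steps that start from one molecule, drawn from two public data sets and recomputed alike, in each of which, as here, a carbon-carbon bond forms, a carbon-oxygen bond forms, a carbon-carbon bond breaks and a carbon-oxygen double bond becomes a single bond. Membership goes by the changing bonds and by which of them share an atom, not by what else the molecule bears; the largest member has 10 non-hydrogen atoms. C4-C8 and C7-O1 are the two bonds to be made, C4-C7 is the one to be broken, and C8-O1 drops to a single bond. The reactant `C[C:8](=[O:1])C[C:4](C)(C)[CH:7]=O` is an open-chain keto aldehyde. C8 is its ketone carbon: it carries O1 by a double bond, one methyl group and the methylene that leads to C4. C4 is a quaternary carbon with two methyl groups, that methylene and C7. C7 is the aldehyde carbon, with one hydrogen and its own carbonyl oxygen. At the saddle point the reacting atoms C4, C7, O1 and C8 form a ring of four atoms. The product `C[C:4]1(C)C[C@@:8]1(C)[O:1][CH:7]=O` is a cyclopropane, a ring of three carbons that includes the methylene. C8 now bears a methyl group and O1, and C4 two methyl groups, while O1 links C8 to C7, the carbon of a formate ester. Electronic energies in the gas phase, barriers from the minimum at the reactant end of the path; both levels on geometries from B3LYP-D3(BJ)/def2-SVP. -0.2 kcal/mol: by so much this step's barrier moves from B3LYP/def2-SVP, 68.1 kcal/mol, to B3LYP-D3(BJ)/def2-SVP, 67.9 kcal/mol. The 119 steps of its class computed alike show -0.1 kcal/mol in the median for that change, eight of ten between -1.0 kcal/mol and +0.4 kcal/mol: this step lies inside that span. The class's median move is small, -0.1 kcal/mol, so it is the allowance that counts; for a next step of this class computed alike, add the class's median to its barrier at B3LYP/def2-SVP and allow 0.9 kcal/mol either way for the barrier at B3LYP-D3(BJ)/def2-SVP: eight of ten or more of the counted steps lay inside. If nothing is added, this step's barrier at B3LYP/def2-SVP is 0.2 kcal/mol off the one at B3LYP-D3(BJ)/def2-SVP; the sum with the median, 68.0 kcal/mol, is 0.1 kcal/mol off, within the allowance. This step belongs to the 119 steps counted.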